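A: Here is the drawing. `[Pd+:2](<-[P:5](C(C)C)(C(C)C)C(C)C)(<-[OH:1][B-:3]1(OCCO1)[c:6]1ccc(cc1)F)[c:4]1cc(ccc1C)N1CCN(C(Nc2ncc(C#N)s2)=O)CC1>>[Pd:2](<-[P:5](C(C)C)(C(C)C)C(C)C)([c:6]1ccc(F)cc1)(<-[OH:1][B:3]1OCCO1)[c:4]1c(C)ccc(N2CCN(C(Nc3sc(cn3)C#N)=O)CC2)c1` Walk me from the nitrile to the metal.

B: The nitrile sits on a thiazole ring. An amino nitrogen links that ring to a urea carbonyl, and the carbonyl's other nitrogen belongs to a piperazine ring. The far piperazine nitrogen sits on an aryl ring with a methyl group beside C4, and C4 is bonded to Pd2.

A: What else sits on the metal?

B: Pd2 carries triisopropylphosphine through P5. The hydroxy oxygen O1 gives both electrons to Pd2 and is bonded to B3. B3 sits in a five-membered ring with two oxygens and carries a charge of minus one, against plus one on Pd2. At the start C6 is bound to B3 and already reaches the fourth site on Pd2.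

A: And the event itself?

B: What happens here is the transmetalation of an aryl boronate to palladium. Pd2-C6 forms and C6-B3 breaks. A neural network potential named OrbMol v2 gave the energies and coordinates.

A: The forecaster, seeing only the drawing, read Pd2 as a strong cationic acceptor beside an electron-rich anionic boronate. The ring of metal, oxygen, boron and carbon looked preorganised, and the aryl only had to slide from boron to palladium. That suggested a modest barrier, its main costs being the stretch of C6-B3 and the placing of C6 opposite the strongly donating phosphine, with a little extra from the isopropyl groups and the ortho methyl. The forecaster judged the step clearly downhill, as the gas-phase charge separation collapsed into a neutral diaryl complex, while strong donors and a weak dative oxygen link gave part of that gain back. The saddle point was placed early to central.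

B: And the calculation?

A: Barriers count from the first minimum, as gas-phase electronic energy. It gives a climb of 10.1 kcal/mol to the saddle point. A single starting conformer lies behind the barrier. On the barrier the forecaster offered 10.0 kcal/mol, which is 0.1 kcal/mol too low. The same saddle point sets a barrier of 11.6 kcal/mol for the way back. The step ends 1.5 kcal/mol below its start. The guess of -14.0 kcal/mol for the end minus the start turned out 12.5 kcal/mol too low.

B: What stands behind those energies?

A: The potential approximates ωB97M-V in def2-TZVPD.

B: And the geometry?

A: Pd2-C6 is 2.32 Å in the first minimum, 2.14 Å at the saddle point and 2.04 Å in the second minimum. On the forming bond at the saddle point the forecaster offered 2.20 Å, which is 0.06 Å too long. C6-B3 is 1.64 Å in the first minimum and 2.03 Å in the transition structure. On the breaking bond at the transition state the forecaster offered 1.82 Å, which is 0.21 Å too short. Around Pd2, C6 faces P5 and O1 faces C4 in the transition state. At the saddle point the angle C6-Pd2-O1 comes to 80°; it is 69° in the first minimum and 90° in the second minimum. The sum of the three oxygen-boron-oxygen angles at B3 goes from 325° in the first minimum to 343° in the transition structure and to 360° in the second minimum. Pd2-P5 is 2.27 Å in the first minimum, 2.33 Å in the transition state and 2.40 Å in the second minimum. Pd2-C4 keeps the value 1.98 Å from start to end.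

B: Where does the account stop?

A: Just this step of the cycle was computed.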